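`CC(C)C[C@@:8]1(C)[CH:9]=[CH:2][CH2:1]1>>CC(C)C/[C:8](C)=[CH:9]/[CH:2]=[CH2:1]`

`CC(C)(C)O[C@:8]1(C)[CH:9]=[CH:2][CH2:1]1>>CC(C)(C)O/[C:8](C)=[CH:9]/[CH:2]=[CH2:1]`

Read from left to right, both reactions drawn here are of one class: each is an electrocyclic ring opening of a cyclobutene.

The two structures differ at one position: the group on C8 is isobutyl in the isobutyl member and tert-butoxy in the tert-butoxy member. Each reactant holds a ring of four carbon atoms with one double bond in it. The ring runs through C8, C9, C2 and C1. C8 is a quaternary carbon bearing a methyl group and the varied group, C9 and C2 each carry one hydrogen and share the ring double bond, and C1 is a methylene carbon. In both reactions the drawn change is the same: C8-C1 breaks and no new single bond forms between separate atoms. In the same step C9-C2 drops to a single bond, C8-C9 rises to a double bond and C2-C1 rises to a double bond. The varied group therefore stands directly on a reacting atom, one end of the bond that breaks. The atom joining it to C8 is a methylene carbon in the isobutyl member and an oxygen in the tert-butoxy member. Each product is an open-chain conjugated diene, with C1 as its terminal methylene and C8, bearing the methyl group and the varied group, at its other end.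

Gaps of 1.0 kcal/mol or less are left uncalled; every barrier below is computed at B3LYP-D3(BJ)/def2-SVP in the gas phase; the zero of both barriers is the reactant at its lowest located minimum; no structure is optimised anew for the other kind of energy: geometries and harmonic frequencies are those of B3LYP-D3(BJ)/def2-SVP; a free energy here means 298.15 K and an ideal gas at 1 atm for every molecule.

The barriers in electronic energy are 35.9 kcal/mol for the isobutyl member and 24.6 kcal/mol for the tert-butoxy member: the tert-butoxy member has the lower barrier, by 11.3 kcal/mol.

In free energy the barrier is 33.7 kcal/mol for the isobutyl member and 23.1 kcal/mol for the tert-butoxy member; between the two lies a gap of 10.6 kcal/mol, the tert-butoxy member being the lower.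

The isobutyl member's barrier moves by -2.2 kcal/mol from electronic energy to free energy, the tert-butoxy member's by -1.5 kcal/mol; the tert-butoxy member's barrier less the isobutyl member's makes a gap of -11.3 kcal/mol before the change and of -10.6 kcal/mol after, a move of 0.7 kcal/mol.

For the 177 pairs counted in this class, which 120 reactions make up, 1.7 kcal/mol is the median size of a barrier's move and 0.4 kcal/mol that of a gap's; eight of ten gaps move by 0.7 kcal/mol or less; of the 110 pairs whose gap is called in electronic energy, the order in free energy is the same in 100, the reverse in none and too close to call in 10; this pair is among those counted.

For a further pair of this class, carry the gap over from electronic energy to free energy unchanged and allow 0.7 kcal/mol, which covers eight cases of ten; the barriers themselves move at least twice as far: 1.7 kcal/mol in the median against 0.4 kcal/mol; these numbers leave aside how near the harmonic treatment comes to the truth.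

This pair's gap moves by 0.7 kcal/mol, within the allowance of 0.7 kcal/mol; the order of the two holds, with the tert-butoxy member the lower in electronic energy as in free energy.

How often such an estimate holds was counted on some computed cases of the class; for further cases it may hold less often.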